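`CC(=O)O[C@@H:1]1[O:8][CH:4]=[C:9]1C>>CC(=O)O/[CH:1]=[C:9](\C)[CH:4]=[O:8]`

`CC(C)(C)O[C@@H:1]1[C:9](C)=[CH:4][O:8]1>>CC(C)(C)O/[CH:1]=[C:9](\C)[CH:4]=[O:8]`

Each of the two reactions drawn here, read from left to right, is a four-electron ring opening of a 2H-oxete.

The single change between the two structures is the group on C1: the acetoxy member carries an acetoxy group there, and the tert-butoxy member carries a tert-butoxy group. Each group is joined to C1 through an oxygen atom. The rest of the two reactants is the same. Each reactant is a four-membered ring of three carbons and one oxygen. Around the ring, C1 is bonded to O8, O8 to C4, C4 to C9, and C9 back to C1, with a double bond between C4 and C9. Beside the varied group, C1 holds one hydrogen; C4 also holds one hydrogen, and C9 holds a methyl group. In both reactions O8-C1 breaks and the ring opens. O8-C4 rises to a double bond, C9-C1 rises to a double bond, and C4-C9 drops to a single bond. The varied group thus sits directly on C1, an atom that loses its bond to O8, and it stays attached there. Each product is an open-chain unsaturated aldehyde: C4 and O8 make up the aldehyde group on C9, and C9 keeps its methyl group and is doubly bonded to C1, which bears the varied group.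

Which barrier is the lower is said only for gaps over 1.0 kcal/mol; no structure is optimised anew for the other kind of energy: geometries and harmonic frequencies are those of B3LYP-D3(BJ)/def2-SVP; the level B3LYP-D3(BJ)/def2-SVP and the gas phase apply to every barrier here; both members' barriers are counted from the reactant at its lowest located minimum; 298.15 K and 1 atm, ideal gas, are the conditions of the free energies. In electronic energy the barrier is 18.0 kcal/mol for the acetoxy member and 11.3 kcal/mol for the tert-butoxy member; between the two lies a gap of 6.7 kcal/mol, the tert-butoxy member being the lower. In free energy the calculation gives 16.7 kcal/mol for the acetoxy member and 10.0 kcal/mol for the tert-butoxy member; between the two lies a gap of 6.7 kcal/mol, the tert-butoxy member being the lower. The barriers move by -1.3 kcal/mol for the acetoxy member and by -1.3 kcal/mol for the tert-butoxy member between electronic energy and free energy; the gap, the tert-butoxy member's barrier less the acetoxy member's, stays at -6.7 kcal/mol: unchanged to the tenth. Over 368 counted pairs, made of 264 reactions of this class, the same change of the kind of energy moves a barrier by 1.9 kcal/mol in the median and a pair's gap by 0.4 kcal/mol, sizes without sign; eight of ten gaps move by 1.0 kcal/mol or less; of the 296 pairs whose gap is called in electronic energy, the order in free energy is the same in 282, the reverse in none and too close to call in 14; this pair is one of those counted. Where a further pair of the class comes in, carry the gap over from electronic energy to free energy unchanged and allow 1.0 kcal/mol, which covers eight cases of ten; against a gap's 0.4 kcal/mol, a barrier's own median move is 1.9 kcal/mol: twice as much or more; how true the harmonic treatment is lies outside these numbers. This pair's gap moves by 0.0 kcal/mol, within the allowance of 1.0 kcal/mol; the pair's order holds: the tert-butoxy member has the lower barrier in electronic energy and in free energy.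

How often such an estimate holds was counted on some computed cases of the class; for further cases it may hold less often.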